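The left side of `COC(=O)[N-:8]/[N+:5](C)=[N:1]/C.C[C:7]#[C:2]C(F)(F)F>>COC(=O)[N:8]1[N:5](C)[N:1](C)[C:2](C(F)(F)F)=[C:7]1C` puts an ester group on N8, which bears the formal negative charge, a methyl group on N5, which bears the formal positive charge, and a methyl group on N1. On the alkyne, C7 bears a methyl group and C2 a trifluoromethyl group. N1-C2 and N8-C7 form, and N1-N5 drops to a single bond. C2-C7 is drawn as a double bond in the product. The product holds a five-membered ring. As drawn, from left to right, this step is a 1,3-dipolar cycloaddition of an azimine to an alkyne.

The forecaster reasoned that the ester group on N8 would temper the nucleophilicity of the anionic end. The forecaster judged that the trifluoromethyl group would lower the pi-star level of the alkyne and make it a good partner. It reasoned that a bent and poorly delocalized azimine would need less distortion energy to reach the transition geometry. The forecaster concluded that the barrier should stay below that of an azide cycloaddition. The forecaster reasoned that two new carbon-nitrogen bonds would replace one alkyne pi bond and a weak nitrogen-nitrogen pi bond. It expected the loss of charge separation to favour the product. The forecaster concluded that the step should run strongly downhill and further than in an azide case.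

For the numbers that follow, unless something else is named, an energy here is an electronic energy at ωB97M-V/def2-TZVP on geometries from B3LYP-D3(BJ)/def2-SVP in the gas phase, and a barrier is counted from the separated molecules. The calculation gives a 10.1 kcal/mol barrier in electronic energy above the separated molecules at ωB97M-V/def2-TZVP//B3LYP-D3(BJ)/def2-SVP in the gas phase. The blind forecast of 14.0 kcal/mol for the barrier in electronic energy above the separated molecules at ωB97M-V/def2-TZVP//B3LYP-D3(BJ)/def2-SVP in the gas phase was 3.9 kcal/mol too high.

Zero-point energy comes next, and the same saddle point stands at an 11.4 kcal/mol barrier in electronic energy with zero-point energy above the separated molecules at ωB97M-V/def2-TZVP//B3LYP-D3(BJ)/def2-SVP in the gas phase. Going from electronic energy to electronic energy with zero-point energy at B3LYP-D3(BJ)/def2-SVP in the gas phase raises the barrier, counted from the separated molecules, by 1.3 kcal/mol. Enthalpy gives a 10.8 kcal/mol barrier in enthalpy above the separated molecules at ωB97M-V/def2-TZVP//B3LYP-D3(BJ)/def2-SVP in the gas phase. Going from electronic energy to enthalpy at B3LYP-D3(BJ)/def2-SVP in the gas phase moves the barrier, counted from the separated molecules, by 0.7 kcal/mol, which counts as about the same. Free energy brings in a 25.0 kcal/mol barrier in free energy (harmonic, 1 atm) above the separated molecules at ωB97M-V/def2-TZVP//B3LYP-D3(BJ)/def2-SVP in the gas phase. Going from electronic energy to free energy (harmonic, 1 atm) at B3LYP-D3(BJ)/def2-SVP in the gas phase raises the barrier, counted from the separated molecules, by 14.9 kcal/mol. Treatment of the low modes gives a 25.5 kcal/mol barrier in free energy (low modes after Grimme, 1 atm) above the separated molecules at ωB97M-V/def2-TZVP//B3LYP-D3(BJ)/def2-SVP in the gas phase. The standard state of a free energy for molecules in a solvent is a reference concentration of each species, set in place of a reference pressure. Counted this way, the saddle point stands at a 23.1 kcal/mol barrier in free energy (harmonic, 1 M) above the separated molecules at ωB97M-V/def2-TZVP//B3LYP-D3(BJ)/def2-SVP in the gas phase. The low-mode version of that count comes to a 23.6 kcal/mol barrier in free energy (low modes after Grimme, 1 M) above the separated molecules at ωB97M-V/def2-TZVP//B3LYP-D3(BJ)/def2-SVP in the gas phase.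

Now the level of theory: on the geometries optimised at B3LYP-D3(BJ)/def2-SVP, the saddle point's and those of the minima on both sides, the barrier in electronic energy above the separated molecules in the gas phase comes to 2.9 kcal/mol at B3LYP-D3(BJ)/def2-SVP, 12.4 kcal/mol at B3LYP/6-31G(d), 2.5 kcal/mol at PBE0-D3(BJ)/def2-SVP, 6.2 kcal/mol at ωB97X-D/def2-SVP and 10.1 kcal/mol at ωB97M-V/def2-TZVP. Three shifts measure these values against the level of the geometries. Of these, in electronic energy in the gas phase, the change from B3LYP-D3(BJ)/def2-SVP to B3LYP/6-31G(d)//B3LYP-D3(BJ)/def2-SVP raises the barrier, counted from the separated molecules, by 9.4 kcal/mol. In the same comparison, in electronic energy in the gas phase, the change from B3LYP-D3(BJ)/def2-SVP to ωB97X-D/def2-SVP//B3LYP-D3(BJ)/def2-SVP raises the barrier, counted from the separated molecules, by 3.3 kcal/mol. The third reads differently: in electronic energy in the gas phase, the change from B3LYP-D3(BJ)/def2-SVP to PBE0-D3(BJ)/def2-SVP//B3LYP-D3(BJ)/def2-SVP moves the barrier, counted from the separated molecules, by 0.4 kcal/mol, which counts as about the same.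

The remaining question is where the step leads. The step has a -66.7 kcal/mol reaction energy in electronic energy between the separate, relaxed molecules of the two sides at ωB97M-V/def2-TZVP//B3LYP-D3(BJ)/def2-SVP in the gas phase. The blind forecast of -58.0 kcal/mol for the reaction energy in electronic energy between the separate, relaxed molecules of the two sides at ωB97M-V/def2-TZVP//B3LYP-D3(BJ)/def2-SVP in the gas phase was 8.7 kcal/mol too high. The path has a -48.7 kcal/mol reaction energy in electronic energy between the minima at the two ends of the path at ωB97M-V/def2-TZVP//B3LYP-D3(BJ)/def2-SVP in the gas phase. Its ends show a -47.3 kcal/mol reaction energy in electronic energy between the minima at the two ends of the path at B3LYP-D3(BJ)/def2-SVP in the gas phase.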